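Look at what is drawn before you think about anything else: `CC(=O)[N-:1]/[N+:3](C)=[N:7]/C.O=[N+]([O-])[CH:9]=[CH2:2]>>CC(=O)[N:1]1[N:3](C)[N:7](C)[C@@H:9]([N+](=O)[O-])[CH2:2]1`. Which groups sit on the reacting atoms? N1 carries an acetyl group, N7 carries a methyl group, and N3, the middle of the nitrogen chain, carries a methyl group too. The drawing puts a formal minus on N1 and a formal plus on N3. On the alkene `[CH2:2]=[CH:9][N+](=O)[O-]`, C9 bears the nitro group and C2 is a bare methylene end. Two bonds form, N1-C2 and N7-C9. N7-N3 drops to a single bond. C9-C2 drops to a single bond. The product `CC(=O)N1C[C@H]([N+](=O)[O-])N(C)N1C` has a five-membered ring.

Now make one change. Take `C/[N:7]=[N+:3](\C)[N-:1]C(=O)C(F)(F)F`, where a trifluoroacetyl group stands on N1 and every other group stays as drawn. The alkene partner stays as well. Where does the change sit? Directly on N1, an atom that gains a bond.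

What would you guess from the structures alone? The forecaster reasoned that N1 would act as the nucleophilic end of the dipole and would attack the electrophilic C2. It reasoned that the trifluoromethyl group would make the carbonyl more demanding and would pull charge away from N1. The forming N1-C2 bond should then give less stabilisation at the transition state. The forecaster expected the acetyl member to have the lower barrier, and it guessed a size for that gap as well.

Unless something else is named, an energy here is an electronic energy at ωB97M-V/def2-TZVP on geometries from B3LYP-D3(BJ)/def2-SVP in the gas phase and a barrier is counted from the separated molecules. Each member's transition state is the exo one; the endo paths are not compared here. Take the ranking of the two members: the blind forecast that the acetyl member would have the lower barrier holds: the barrier in electronic energy above the separated molecules at ωB97M-V/def2-TZVP//B3LYP-D3(BJ)/def2-SVP in the gas phase for the acetyl member, 5.1 kcal/mol, is lower than that for the trifluoroacetyl member, 7.5 kcal/mol. As for the size of the gap, the blind forecast of 2.5 kcal/mol for the gap by which the acetyl member would lie below the other, both barriers taken in electronic energy above the separated molecules at ωB97M-V/def2-TZVP//B3LYP-D3(BJ)/def2-SVP in the gas phase, came out 0.1 kcal/mol too large, which counts as a hit. Carry this into the transition states: the barrier in electronic energy above the separated molecules at ωB97M-V/def2-TZVP//B3LYP-D3(BJ)/def2-SVP in the gas phase of the acetyl member lies 2.4 kcal/mol below that of the trifluoroacetyl member. For comparison, the barrier in electronic energy above the separated molecules at B3LYP-D3(BJ)/def2-SVP in the gas phase for the trifluoroacetyl member, -1.2 kcal/mol, is higher than that for the acetyl member, -2.3 kcal/mol.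

So what do the two transition states look like? The charges are IAO charges and the bond orders are of Wiberg's kind, in the IAO basis, at B3LYP-D3(BJ)/def2-SVP. Which bond do you ask about first? The group stands on N1, the atom where N1-C2 forms. In the calculation, the two members are about the same in the N1-C2 distance, the charge on N7, the charge on N1, the charge on C9 and the charge on C2, all at the transition state.

Turn now to the other end of the chain, where N7-C9 forms. N7-C9 at the transition state of the acetyl member, 2.33 Å, is longer than that bond at the transition state of the trifluoroacetyl member, 2.24 Å.

How do the two new bonds stand within each member? N1-C2 at the transition state of the acetyl member, 1.95 Å, is shorter than N7-C9, 2.33 Å, and at the transition state of the acetyl member, N1-C2 is further along than N7-C9. For the other member, N1-C2 at the transition state of the trifluoroacetyl member, 1.96 Å, is shorter than N7-C9, 2.24 Å.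

Where on the path do these structures lie? The transition state is early in both members. And where does the step end? The reaction energy in electronic energy between the separate, relaxed molecules of the two sides at ωB97M-V/def2-TZVP//B3LYP-D3(BJ)/def2-SVP in the gas phase for the acetyl member, -49.3 kcal/mol, is lower than that for the trifluoroacetyl member, -44.9 kcal/mol.

Does the N7-C9 distance go along with the barrier here?

In this pair the lower barrier in electronic energy above the separated molecules at ωB97M-V/def2-TZVP//B3LYP-D3(BJ)/def2-SVP in the gas phase goes with the longer N7-C9 distance at the transition state.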